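`CCC(=O)C[C@@:5]1([Cl:6])[N:9]=[N:1]1`

Note to self, working straight from the drawing. The reacting carbon C5 carries a chlorine, Cl6, and a methylene group, and that methylene leads on to a ketone carbonyl whose carbon also bears an ethyl group: `CCC(=O)C[C@@:5]1([Cl:6])[N:9]=[N:1]1>>CCC(=O)C[C:5][Cl:6].[N:9]#[N:1]`. The step drawn here, read from left to right, is a loss of dinitrogen from a diazirine to a carbene.

Start with the reactant, `CCC(=O)C[C:5]1([Cl:6])[N:9]=[N:1]1`. It holds a three-membered ring of one carbon and two nitrogens. The ring atoms are C5, N9 and N1, and N9-N1 is drawn as a double bond. C5 has four single bonds: to N9, to N1, to Cl6 and to the methylene carbon. It bears no hydrogen. N9 and N1 each have one bond to C5 and a double bond to each other, with no other substituent on either. No atom in the drawing carries a formal charge. Going out from C5 along the chain: the methylene carbon, then the carbonyl carbon with its oxygen, then the ethyl group. That puts the carbonyl carbon two bonds away from C5, outside the ring.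

Now the changes. Two bonds break: C5-N9 and C5-N1. Both belong to the ring, so the ring is gone on the right-hand side. N9-N1 rises from a double bond to a triple bond, and the two nitrogens leave as a separate molecule, `N#N`. One molecule on the left gives two on the right. What remains is `CCC(=O)C[C:5][Cl:6]`, in which C5 now bears just two groups, Cl6 and the methylene carbon.

Barriers from the reactant at its lowest located minimum, in electronic energy, in the gas phase, on geometries optimised at B3LYP-D3(BJ)/def2-SVP. 35.6 kcal/mol at B3LYP-D3(BJ)/def2-SVP, 30.0 kcal/mol at B3LYP-D3(BJ)/def2-TZVP: this step's barrier moves by -5.6 kcal/mol between the two. Among the 56 steps of its class computed alike the median move is -4.4 kcal/mol; between -5.3 kcal/mol and -3.3 kcal/mol lie eight of ten: this step lies under the lower end of that span. What to allow for on a next step of this class computed alike: 1.1 kcal/mol around the barrier at B3LYP-D3(BJ)/def2-SVP with the class's median added, as in eight of ten or more of these steps. This step's own sum, 31.2 kcal/mol, misses its barrier at B3LYP-D3(BJ)/def2-TZVP by 1.2 kcal/mol: more than the allowance; with nothing added the two barriers lie 5.6 kcal/mol apart; this step is itself among the 56 steps counted.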